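Let us put the reaction on the board and just look at it: `c1(/C=C/C=C/C(/[CH:2]=[CH:7]/C=C/c2nccs2)=O)nccs1.[CH:1]1=[CH:6][CH:3]=[CH:9]C1.C(F)(F)(c1cc(NC(Nc2cc(C(F)(F)F)cc(c2)C(F)(F)F)=S)cc(c1)C(F)(F)F)F>>C(/c1nccs1)=C\[C@H:7]1[C@H:2](C(=O)/C=C/C=C/c2sccn2)[C@H:9]2C[C@@H:1]1[CH:6]=[CH:3]2.C(F)(F)(c1cc(C(F)(F)F)cc(c1)NC(=S)Nc1cc(C(F)(F)F)cc(C(F)(F)F)c1)F`. The substrate is a ketone with two unsaturated arms. Each arm ends in a five-membered ring that holds nitrogen and sulfur. On one arm, C2 is bonded to the carbonyl carbon, and C7 is joined to C2 by a double bond. The cyclopentadiene is a five-membered ring. Its methylene group sits between C1 and C9, and its double bonds are C1-C6 and C3-C9. The diaryl thiourea stands unchanged on both sides of the arrow.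

Now we compare the two sides as drawn. C7-C1 and C2-C9 form. C2-C7 falls to a single bond, and so do C1-C6 and C3-C9, while C6-C3 becomes a double bond. This is a Diels-Alder reaction of an unsaturated carbonyl compound with a thiourea beside it.

Before we touch a calculated number, let us go through a forecast. The forecaster was given the structures, the changing bonds, the method and what was asked, and no number. The forecaster assumed that the acidic nitrogen-hydrogen groups of the thiourea would draw electron density out of the enone through the ketone oxygen. The forecaster reasoned that C7, beta to the carbonyl, should be the electrophilic end, with the larger orbital coefficient. It concluded that C7-C1 should be the shorter of the two forming bonds, and that C2-C9 should remain clearly long. The forecaster thought the substituent on C7 would keep C7-C1 from becoming very short. For the barrier, the forecaster judged that the cyclopentadiene would be reactive and that the ketone would be activated. It argued that the substituent on C7 and the lost conjugation should raise the cost. The forecaster reasoned that the barrier should balance these opposing pulls.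

Now we turn to the calculation. Both energies and geometries are those of the neural network potential OrbMol v2. The potential was built to copy ωB97M-V/def2-TZVPD. A small network trained on related steps at the potential's target DFT level corrected both geometries and energies. Numbers mean gas-phase electronic energy, measured from the minimum on the reactant side; at the reactant end the molecules form a single complex.

How high is the step? The calculation yields a 19.0 kcal/mol barrier. The blind forecast of 15.0 kcal/mol for the barrier was 4.0 kcal/mol too low. For the step as a whole we write down an energy change of -15.2 kcal/mol, from one end of the path to the other, where the products remain together as one complex. One conformer and arrangement of the partners was followed, and a lower one is not ruled out.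

Let us go to the bonds themselves. GFN2-xTB gave the Wiberg bond orders. We begin with the new bond at C7. The product has C7-C1 measuring 1.57 Å at the path's end. The saddle point shows a C7-C1 bond order of 0.41 at the saddle and C7-C1 at 2.02 Å at the saddle point. The forecast of 2.10 Å for C7-C1 proved 0.08 Å too long.

What about the drawn double bonds in that same picture? The substrate's reacting bond has a C2-C7 bond order of 1.35. Around the diene we read a C1-C6 bond order of 1.39, a C6-C3 bond order of 1.40 and a C3-C9 bond order of 1.50.

That leaves the other new bond. The product has C2-C9 of length 1.58 Å at the path's product end. The saddle point shows a C2-C9 bond order of 0.21 at the saddle point and C2-C9 at 2.43 Å in the transition state. The guess of 2.68 Å for C2-C9 proved 0.25 Å too long. A hydrogen bond that is not drawn joins a hydrogen on nitrogen of the diaryl thiourea to a carbonyl oxygen at all three points. The drawing leaves out a hydrogen bond from another hydrogen on nitrogen of the diaryl thiourea to a carbonyl oxygen, present at all three points. The carbonyl group on the alkene lies under the diene (endo), and the other approach is not told here.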